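Which bonds have to be made and broken in `C[N+:8]([B-:5](F)(F)[CH2:4][C:6](C#N)=[CH2:2])=[CH2:1]>>C[N:8]([B:5](F)F)[CH2:1][CH2:2][C:6](C#N)=[CH2:4]`? C2-C1 has to form, and C4-B5 has to break.

As drawn, from left to right, this step is a transfer of the allyl group from boron to the imine carbon within the adduct of an allylborane with an imine, over a ring of six, giving an aminoborane.

What does the reactant carry at its reacting atoms? B5 holds two fluorines, the methylene carbon C4 and N8, and it bears a formal negative charge. N8 bears a formal positive charge, a methyl group and a double bond to the methylene carbon C1. C4 is joined to C6, which holds the cyano group and a double bond to the methylene carbon C2.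

Which other drawn bonds change? C6-C4 rises to a double bond. C2-C6 drops to a single bond, and N8-C1 drops to a single bond.

What does the product look like at those atoms? In `[CH2:4]=[C:6](C#N)[CH2:2][CH2:1][N:8](C)[B:5](F)F`, N8 and B5 carry no formal charge, and boron has three neighbours: N8 and the two fluorines. C4 is a methylene end on C6, beside the cyano group.

What shape has the ring of reacting atoms at the saddle point? It is a chair.

Each barrier stands above the reactant at its lowest located minimum; barriers are told in electronic energy, at B3LYP-D3(BJ)/def2-SVP; every structure stays as optimised in the gas phase; a solvent model changes the energy alone.

The barrier of this step is 10.4 kcal/mol in the gas phase, 10.5 kcal/mol in a conductor-like polarizable continuum model of toluene; the shift with the change of medium is +0.1 kcal/mol.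

Among the steps counted for the class, 81 in all, the median of the shifts is +1.2 kcal/mol, and +0.5 kcal/mol to +1.8 kcal/mol is the span of eight in ten; this step belongs to those counted and lies below that span.

Should a further step of the class come up, the estimate of the barrier in the conductor-like model of toluene is the value in the gas phase plus 1.2 kcal/mol, plus or minus 0.7 kcal/mol, the farthest that the span runs from its median; that margin is on the change of medium alone; the margin of this class is larger than half of its median shift (0.7 kcal/mol against 1.2 kcal/mol): in eight of ten counted steps the barrier shifts the same way, by +0.5 kcal/mol at one end and +1.8 kcal/mol at the other.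

For the step at hand, 10.4 kcal/mol plus 1.2 kcal/mol gives 11.6 kcal/mol; the barrier computed in the conductor-like model of toluene is 10.5 kcal/mol; the two lie 1.1 kcal/mol apart, outside the margin; had nothing been added, only 0.1 kcal/mol would lie between the two: this step is served better without the rule.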